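`CC(C)(c1cccc(Cl)c1)[C:3]#[CH:8].Cl[B:4](Cl)[Cl:7]`

Look at the alkyne with me. C8 is the terminal carbon of the triple bond and carries one hydrogen. C3, at the other end, carries a carbon that holds two methyl groups and a chlorophenyl ring. Now look at the other molecule: boron, B4, holds three chlorine atoms, and one of them is labelled Cl7. Here is the step as drawn: `CC(C)(c1cccc(Cl)c1)[C:3]#[CH:8].Cl[B:4](Cl)[Cl:7]>>CC(C)(c1cccc(Cl)c1)/[C:3](=[CH:8]/[B:4](Cl)Cl)[Cl:7]`.

As drawn, from left to right, this step is a haloboration of an alkyne, boron and the halogen adding to one side over four centres.

What has to change? Two bonds form, C8-B4 and C3-Cl7, and one breaks, B4-Cl7. In the drawn product, C3 and C8 share a double bond, and boron keeps two chlorine atoms. So how high is the barrier on the way there? And is that one number, or does it depend on how you count? Before we answer, you need the convention: unless something else is named, an energy here is an electronic energy at ωB97M-V/def2-TZVP on geometries from B3LYP-D3(BJ)/def2-SVP in the gas phase and a barrier is counted from the separated molecules.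

On that footing, the saddle point of this step has a barrier that comes to 10.8 kcal/mol in electronic energy above the separated molecules at ωB97M-V/def2-TZVP//B3LYP-D3(BJ)/def2-SVP in the gas phase. Where else can you begin the count? The two partners can also sit together as a complex, and you can start from there. Count from that complex and you have a barrier that comes to 16.6 kcal/mol in electronic energy above the complex of the two partners at ωB97M-V/def2-TZVP//B3LYP-D3(BJ)/def2-SVP in the gas phase.

Now go down to the level that produced the geometries. How far apart do the two starting points lie there? Counted from the complex of the two partners the barrier in electronic energy at B3LYP-D3(BJ)/def2-SVP in the gas phase is 8.6 kcal/mol higher than counted from the separated molecules. Keep basis-set superposition in mind: with a double-zeta basis, partners that sit close use each other's basis functions, so the complex and the saddle point both come out a few kcal/mol too low relative to the separated molecules.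

Next, keep the geometries and change the method. What does each one give? On the geometries optimised at B3LYP-D3(BJ)/def2-SVP, the saddle point's and those of the minima on both sides, the barrier in electronic energy above the separated molecules in the gas phase comes to 5.8 kcal/mol at B3LYP-D3(BJ)/def2-SVP, 13.8 kcal/mol at M06-2X/def2-TZVP, 7.0 kcal/mol at PBE0-D3(BJ)/def2-TZVP, 10.5 kcal/mol at ωB97X-D/6-311+G(d,p) and 10.8 kcal/mol at ωB97M-V/def2-TZVP. And how does each compare with the level of the geometries? With B3LYP-D3(BJ)/def2-SVP as the reference, M06-2X/def2-TZVP//B3LYP-D3(BJ)/def2-SVP gives a barrier, counted from the separated molecules, that is 8.0 kcal/mol higher, in electronic energy in the gas phase. Take the next one: with B3LYP-D3(BJ)/def2-SVP as the reference, PBE0-D3(BJ)/def2-TZVP//B3LYP-D3(BJ)/def2-SVP gives a barrier, counted from the separated molecules, that is 1.2 kcal/mol higher, in electronic energy in the gas phase. And the third: with B3LYP-D3(BJ)/def2-SVP as the reference, ωB97X-D/6-311+G(d,p)//B3LYP-D3(BJ)/def2-SVP gives a barrier, counted from the separated molecules, that is 4.7 kcal/mol higher, in electronic energy in the gas phase.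

Finally, where does the step lead? The step has a reaction energy that comes to -13.6 kcal/mol in electronic energy between the minima at the two ends of the path at ωB97M-V/def2-TZVP//B3LYP-D3(BJ)/def2-SVP in the gas phase. It also has a reaction energy that comes to -15.1 kcal/mol in electronic energy between the minima at the two ends of the path at B3LYP-D3(BJ)/def2-SVP in the gas phase.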